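Let us read this one off the board, and keep your eye on the labelled atoms. Here is the reaction as drawn: `CCC[C:1]1=[C:4](C#N)[C@H:2]2O[C@@H:8]1[CH:5]=[CH:6]2>>CCC[C:1]#[C:4]C#N.o1[cH:2][cH:6][cH:5][cH:8]1`. What sits on the reacting atoms? Start with C1: it carries the propyl chain, three carbons long, and no hydrogen. C4, its partner across the double bond, carries the cyano group and no hydrogen either. And what stands next to those two? C2 is bonded to C4, and C8 is bonded to C1. C2 and C8 each hold one hydrogen, and the bridging oxygen is bonded to both of them. C6 is bonded to C2, C5 is bonded to C8, and a double bond joins C5 and C6, each of which holds one hydrogen. The propyl chain therefore stands on the carbon next to C8, and the cyano group on the carbon next to C2.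

The step drawn here, read from left to right, is a retro-Diels-Alder loss of an alkyne from a 7-oxanorbornadiene to a furan.

What must change to get from left to right? Count round the carbon ring of the reactant: C1, C4, C2, C6, C5, C8, six atoms, with the oxygen bridging C2 and C8. Two bonds break, C2-C4 and C8-C1, and these are the two links that tie the C1-C4 pair to the rest. Take those links away and what do you have? On one side, the pair leaves with its propyl chain and its cyano group as the alkyne `CCC[C:1]#[C:4]C#N`. C1-C4 is drawn double in the reactant and triple in this alkyne. On the other side remains the furan `[cH:5]1[cH:6][cH:2]o[cH:8]1`, a five-membered ring of the oxygen, C2, C6, C5 and C8. Does anything join atoms that were apart? No: every atom of that ring already has its two ring neighbours in the reactant. And the bonds inside the ring? C2-C6 gains double-bond character, C5-C8 gains double-bond character, and C6-C5 drops to a single bond. The oxygen stays bonded to C2 and C8 from one end of the step to the other, and the propyl chain and the cyano group stay on C1 and C4.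

A bond's progress is the share made of its change in Wiberg bond order from end to end of the path; the energies, electronic, in the gas phase, at B3LYP-D3(BJ)/def2-SVP, count from the minimum at the reactant end of the path. 31.4 kcal/mol is the barrier, +6.6 kcal/mol the reaction energy. The saddle point in numbers: C2-C4 2.33 Å (bond order 0.29) and C8-C1 1.99 Å (bond order 0.47).

On the mean the two breaking bonds have come 60% of their way at the saddle point; the 224 steps of its class computed alike show a median of 60%, eight of ten between 59% and 63%: this step lies at that median. These steps split at their median reaction energy, +11.2 kcal/mol: the less uphill half has its saddle points at a median of 60%, the other half at 61%: within a point of each other: in this class the two halves do not part; this step is of the less uphill half. Taken class by class, 167 classes computed alike: the classes' saddle points lie at a median of 26% in the third with the most downhill median reaction energies (-107.9 kcal/mol to -35.0 kcal/mol), 39% in the middle third, 51% in the third at the uphill end (-7.8 kcal/mol to +38.4 kcal/mol); this step's class, at +11.2 kcal/mol, belongs to the last third; for related steps textbooks know this direction, the more downhill the earlier the saddle point, as the Hammond postulate. Eight of ten or more of the steps of this step's class keep within 3 points of its median; allow for as much on a next step of the class. With the geometries unchanged, a better level, ωB97M-V/def2-TZVP, gives this step a barrier of 39.1 kcal/mol and a reaction energy of +12.2 kcal/mol. At ωB97M-V/def2-TZVP the median reaction energy for this step's class would be about +14 kcal/mol in place of +11.2 kcal/mol.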